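Which groups sit on the reacting atoms as drawn? The reaction is `CC(=O)[N-:5]/[N+:6](C)=[N:7]/C.C1CC1[CH:9]=[CH2:3]>>CC(=O)[N:5]1[N:6](C)[N:7](C)[C@@H:9](C2CC2)[CH2:3]1`.

As drawn, from left to right, this step is a 1,3-dipolar cycloaddition of an azimine to an alkene.

What does the azimine bring? Its reacting atoms are a chain of three nitrogens, N5, N6 and N7. N5 carries an acetyl group and the formal negative charge. N6, the middle atom, carries a methyl group and the formal positive charge. N7 carries the second methyl group and is drawn with a double bond to N6.

What does the alkene bring? Its two reacting atoms are C9 and C3, joined by a double bond. C9 carries one hydrogen and a cyclopropyl group. C3 is the methylene end and carries two hydrogens. The cyclopropyl ring is attached at C9, and none of its bonds is among those that change.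

Which atoms become joined? Two bonds form, N7-C9 and N5-C3. The methyl-bearing end of the azimine thus bonds to the cyclopropyl-bearing carbon, and the acetyl-bearing end bonds to the methylene end.

What happens to the two double bonds? N7-N6 drops to a single bond, and C9-C3 drops to a single bond. No bond breaks.

What shape does the step take at its saddle point? There the reacting atoms form a ring of five atoms, and the transition state is exo.

What is new in the product `CC(=O)[N:5]1[CH2:3][C@H:9](C2CC2)[N:7](C)[N:6]1C`? It has a saturated five-membered ring of three nitrogens and two carbons, and the drawn formal charges are gone. Each ring nitrogen carries its original group, C9 is a stereocentre bearing the cyclopropyl group, and C3 is a ring methylene.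

Counted from the separated molecules: electronic energies, gas phase, geometries from B3LYP-D3(BJ)/def2-SVP throughout.

This step's barrier is 10.2 kcal/mol at M06-2X/def2-TZVP and 9.1 kcal/mol at ωB97M-V/def2-TZVP: it moves by -1.1 kcal/mol.

In its class, 154 steps computed alike, the same change comes to -0.6 kcal/mol in the median and to between -1.4 kcal/mol and +0.2 kcal/mol in eight of ten: this step lies inside that span.

The barrier at M06-2X/def2-TZVP with the class's median added came within 0.8 kcal/mol of the barrier at ωB97M-V/def2-TZVP in eight of ten or more of these steps: allow for as much on a next step of the class.

Tried on this step: 9.6 kcal/mol expected, 9.1 kcal/mol found at ωB97M-V/def2-TZVP: off by 0.5 kcal/mol, inside the allowance.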